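`Brc1ccc([C:4]2(c3ccc(Br)cc3)[N:9]=[N:5][CH2:6][S:1]2)cc1`

The bonds that have to be broken are C6-N5 and N9-C4, and the drawing makes no bond between atoms that were apart: `Brc1ccc([C:4]2(c3ccc(Br)cc3)[N:9]=[N:5][CH2:6][S:1]2)cc1>>Brc1ccc([C-:4](c2ccc(Br)cc2)[S+:1]=[CH2:6])cc1.[N:9]#[N:5]`. The step drawn here, read from left to right, is a loss of dinitrogen from a 2,5-dihydro-1,3,4-thiadiazole to a reactive thiocarbonyl ylide, which goes on to a thiirane in the Barton-Kellogg olefination. The reactant `Brc1ccc([C:4]2(c3ccc(Br)cc3)[N:9]=[N:5][CH2:6][S:1]2)cc1` is a five-membered ring, read round as C4, N9, N5, C6, S1 and back to C4. N5 and N9 are joined by a double bond and carry no hydrogen; each has one further ring neighbour, N5 the methylene carbon C6 and N9 the carbon C4. C4 bears no hydrogen: beyond N9 and S1 it carries two para-bromophenyl groups, the two alike, each with its bromine opposite the ring carbon bound to C4. C6 carries two hydrogens and stands between N5 and S1. S1 is a sulfur atom with two single bonds, one to C6 and one to C4. No atom of the reactant carries a formal charge. Cutting the two bonds named above opens the ring at two places and leaves N5 and N9 bound to each other alone. N5-N9 rises to a triple bond, and these two atoms depart as `N#N`. C6-S1 rises to a double bond. The other product, `[CH2:6]=[S+:1][C-:4](c1ccc(Br)cc1)c1ccc(Br)cc1`, is an open chain of C4, S1 and C6: S1 now bears a formal positive charge, C4 a formal negative charge with three bonds, and C6 is a terminal methylene end. Both barriers count from the reactant at its lowest located minimum, at B3LYP-D3(BJ)/def2-SVP, with geometries and harmonic frequencies of that level, as an ideal gas at 298.15 K and 1 atm; in this class one molecule passes through the saddle point. The Gibbs free energy of activation is the electronic barrier plus the changes in zero-point energy and thermal enthalpy, plus the entropy term, which is minus the temperature times the change in entropy. The electronic barrier of this step, 19.4 kcal/mol, becomes 17.5 kcal/mol in free energy: the correction amounts to -1.9 kcal/mol. 36 steps counted for the class: a median correction of -2.4 kcal/mol, four in five between -3.5 kcal/mol and -1.8 kcal/mol; this step's correction lies inside that range. An estimate for a further step of the class: its electronic barrier with 2.4 kcal/mol taken off, give or take 1.1 kcal/mol; at least four counted steps in five bear that out. What the median correction gives here, 17.0 kcal/mol, misses the computed 17.5 kcal/mol by 0.5 kcal/mol: inside the margin.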